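Which bonds have to be made and broken, atom label by atom label, in this reaction: `[CH3:9][OH:4].C/[N:3]=[CH:8]/c1cccnc1>>[CH2:9]=[O:4].C[NH:3][CH2:8]c1cccnc1`? The step drawn here, read from left to right, is an uncatalysed transfer of two hydrogens from an alcohol to an imine.

On the left stand two molecules. The alcohol is methanol, `[CH3:9][OH:4]`: C9 carries three hydrogens, one of them named H9, and O4 carries H4. The imine is `C/[N:3]=[CH:8]/c1cccnc1`. Its C8-N3 double bond has a methyl group on N3, and C8 carries one hydrogen and a pyridine ring, a six-membered ring of five carbons and one nitrogen. The ring is joined to C8 through a carbon that has one further ring carbon between it and the ring nitrogen.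

Now read the changes off the labels. What has to happen on the methanol side? H9-C9 breaks and O4-H4 breaks, and C9-O4 rises to a double bond. And on the imine side? H9-C8 forms and H4-N3 forms, and C8-N3 drops to a single bond. Where does each named hydrogen end up? H9 passes from one carbon to another, from C9 to C8, while H4 passes from oxygen to nitrogen, from O4 to N3.

What is new on the right? One product is formaldehyde, `[CH2:9]=[O:4]`, where C9 now bears two hydrogens and O4 bears none. The other is the secondary amine `C[NH:3][CH2:8]c1cccnc1`, where N3 now bears the former H4 and C8 now bears two hydrogens, the former H9 among them.

Both barriers are electronic energies in the gas phase, counted from the separated molecules, on geometries from B3LYP-D3(BJ)/def2-SVP. At B3LYP-D3(BJ)/def2-SVP this step's barrier is 21.2 kcal/mol, at B3LYP-D3(BJ)/def2-TZVP 26.4 kcal/mol: a move by +5.2 kcal/mol. Its class, 92 steps computed alike, has a median of +5.8 kcal/mol for that change, with eight of ten from +5.0 kcal/mol to +6.7 kcal/mol: this step lies inside that span. What to allow for on a next step of this class computed alike: 0.9 kcal/mol around the barrier at B3LYP-D3(BJ)/def2-SVP with the class's median added, as in eight of ten or more of these steps. This step's own sum, 27.0 kcal/mol, misses its barrier at B3LYP-D3(BJ)/def2-TZVP by 0.6 kcal/mol: within the allowance; with nothing added the two barriers lie 5.2 kcal/mol apart; this step is one of the 92 steps counted.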